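`CC/[CH:3]=[N+:7](/C)[O-:4].C[C:9](C=O)=[CH2:1]>>CC[C@@H:3]1[N:7](C)[O:4][C@@:9](C)(C=O)[CH2:1]1`

`C=C/[CH:3]=[N+:7](/C)[O-:4].C[C:9](C=O)=[CH2:1]>>C=C[C@@H:3]1[N:7](C)[O:4][C@@:9](C)(C=O)[CH2:1]1`

The two reactions drawn here belong to one class: read from left to right, each is a 1,3-dipolar cycloaddition of a nitrone to an alkene.

Same in both the ethyl member and the vinyl member: the alkene partner, with a terminal methylene carbon C1 double-bonded to C9, and C9 carrying a methyl group and a formyl group. Same too is the nitrone core: C3 double-bonded to N7, N7 positively charged and carrying a methyl group, and O4 on N7 with the negative charge. C3 has one hydrogen and one further group. The reacting ends are C3 and O4 on the nitrone, C1 and C9 on the alkene. Two bonds form in each reaction: C3-C1 and O4-C9. No bond breaks as drawn; C3-N7 drops to a single bond and C1-C9 drops to a single bond. The one change between the two reactions is that further group: ethyl in the ethyl member, vinyl in the vinyl member. It sits directly on C3, an atom that takes on a new bond, and its own atoms are outside the bonds that form. Each product is a neutral five-membered ring of C3, N7, O4, C9 and C1, with a methyl group on N7 and the methyl and formyl groups on C9. C3 keeps the ethyl group in one product and the vinyl group in the other, its carbon-carbon double bond intact.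

Either member's barrier starts from the separated molecules; both levels use one set of geometries, optimised at B3LYP-D3(BJ)/def2-SVP; every barrier below is an electronic energy in the gas phase; gaps of 1.0 kcal/mol or less are left uncalled.

The ethyl member comes to a barrier of 3.4 kcal/mol at B3LYP-D3(BJ)/def2-SVP, the vinyl member to one of 6.5 kcal/mol; between the two lies a gap of 3.1 kcal/mol, the ethyl member being the lower.

At ωB97M-V/def2-TZVP the barrier is 10.8 kcal/mol for the ethyl member and 12.1 kcal/mol for the vinyl member; the gap is 1.3 kcal/mol, and the lower barrier is the ethyl member's.

The change from B3LYP-D3(BJ)/def2-SVP to ωB97M-V/def2-TZVP moves the ethyl member's barrier by +7.4 kcal/mol and the vinyl member's by +5.6 kcal/mol; taken as the vinyl member's barrier less the ethyl member's, the gap is +3.1 kcal/mol at B3LYP-D3(BJ)/def2-SVP and +1.3 kcal/mol at ωB97M-V/def2-TZVP, a move of 1.8 kcal/mol.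

With 340 pairs of 432 reactions of this class counted, the median size of a barrier's move is 5.3 kcal/mol, that of a gap's move 0.6 kcal/mol; 1.0 kcal/mol or less is the move of eight gaps in ten; of the 249 pairs with a called gap at B3LYP-D3(BJ)/def2-SVP the order is the same at ωB97M-V/def2-TZVP for 214, the other way round for 1 and too close to call for 34; the class's count takes in this pair too.

Should a further pair of this class come up, carry the gap over from B3LYP-D3(BJ)/def2-SVP to ωB97M-V/def2-TZVP unchanged and allow 1.0 kcal/mol, which covers eight cases of ten; a barrier by itself moves by 5.3 kcal/mol in the median, at least twice as far as a gap (0.6 kcal/mol); the 1.0 kcal/mol comes from the spread of the gaps' moves and says nothing of the error of either level.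

This pair's own move of the gap, 1.8 kcal/mol, lies beyond the 1.0 kcal/mol that covers eight cases of ten; and the order stands: the lower barrier is the ethyl member's at B3LYP-D3(BJ)/def2-SVP and at ωB97M-V/def2-TZVP.

How often such an estimate holds was counted on some computed cases of the class; for further cases it may hold less often.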